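The first thought on seeing the structures goes to one hydrogen: `c1ccccc1/C=C/[C:4]1=[N+:2]([O-])[C@@H:3](C(C)(C)C1)O.[O:6][N:9]1C(=O)c2ccccc2C1=O>>c1cc(ccc1)/C=C/[C:4]1=[N+:2]([C:3](O)C(C)(C)C1)[O-].[OH:6][N:9]1C(=O)c2ccccc2C1=O`. In kind, the step is a hydrogen atom transfer to the phthalimide N-oxyl radical. The forecaster saw the drawings, the changing bonds, the method and what was asked, but no number. C3 carries H3, a hydroxyl group and N2. C3-H3 breaks and H3-O6 forms. What has to be known? How high the barrier is, and how long each of these two bonds is at the transition state.

The forecaster reasoned that the electrophilic oxygen radical would take H3 from C3. It thought the bond being broken unusually weak. The forecaster argued that the radical left at C3 would be stabilised by a lone pair on the hydroxyl oxygen and by the attached nitrone. The forecaster thought that this radical should spread onto the nitrone oxygen, onto C4 and on into the styryl group, but was mistaken about the oxygen, which sits on the middle atom of the allyl-like C3-N2-C4 unit and takes little of the unpaired electron. The forecaster expected a moderately strong H3-O6 bond, since the two carbonyl groups on nitrogen should destabilise the oxyl radical. From these points it concluded that the step should be clearly exothermic. Polar effects should help too. The forecaster expected a small electronic barrier. It reasoned that this transfer between heavy atoms would keep a real intrinsic barrier. Loss of soft modes at the saddle point should add a little free energy on top. The forecaster inferred a somewhat early transition state from the exothermicity. It expected C3-H3 to be stretched only moderately from its normal length. It expected H3-O6 to be a bit longer than C3-H3 there.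

Now the calculation. Values are gas-phase free energy (Grimme's treatment of low modes, 1 atm and 298 K), counted from the two partners' complex. The neural network potential OrbMol v2 supplied the energies and coordinates. The potential imitates ωB97M-V with def2-TZVPD. A small network trained on like steps at the potential's target DFT level corrected the electronic energies.

How high, then, is the barrier? The calculation arrives at a 16.5 kcal/mol barrier. The blind forecast of 8.0 kcal/mol for the barrier proved 8.5 kcal/mol too low. And what of the overall balance? The step has an energy change of -13.2 kcal/mol from the first minimum to the last, where the products stay together as one complex. Just one starting conformer and arrangement of the partners was followed.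

Do the bonds around the reacting hydrogen differ between the structures? For N2-C3 the computation returns N2-C3 of length 1.49 Å in the path's first minimum, N2-C3 at 1.45 Å in the transition structure and N2-C3 at 1.30 Å in the path's last minimum. Its neighbour in the ring, C4-N2, shows C4-N2 at 1.30 Å in the path's first minimum, C4-N2 at 1.31 Å at the transition state and C4-N2 at 1.40 Å at the end of the path. On the side of the phthalimide oxyl, N9-O6 measures N9-O6 at 1.25 Å at the reactant end of the path, N9-O6 at 1.33 Å at the transition state and N9-O6 at 1.36 Å at the path's end.

That leaves the two bonds that carry H3. How long is the breaking one? The structures give C3-H3 of length 1.10 Å at the reactant end of the path and C3-H3 at 1.32 Å at the saddle. The forecast of 1.25 Å for C3-H3 turned out 0.07 Å too short. And the new bond to oxygen? The calculation yields H3-O6 of length 1.00 Å at the path's product end and H3-O6 at 1.24 Å at the transition state. The guess of 1.30 Å for H3-O6 proved 0.06 Å too long. The drawing leaves out a hydrogen bond from the former H3 to an oxygen (one bond from N2), present at the end. The thermal terms stem from the uncorrected potential.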